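In `Cl[C:7]1=[CH:9]CC[CH:4]=[CH:6]1.N#C[C:2]#[C:5]C#N>>N#C[C:2]1=[C:5](C#N)[C@@H:4]2CC[C@H:9]1[C:7](Cl)=[CH:6]2`, the bonds to be made are C9-C2 and C4-C5, and no bonded pair of atoms on the left stands apart on the right. The step drawn here, read from left to right, is a Diels-Alder reaction with an alkyne as the dienophile. One reactant is a chlorinated cyclohexadiene, a six-membered carbon ring with the double bonds C9-C7 and C6-C4, linked to each other through the C7-C6 bond. Two methylene groups close the ring between C9 and C4. Chlorine stands on C7, an inner atom of the diene, while C9, C6 and C4 each carry one hydrogen. The other reactant is dicyanoacetylene: C2 and C5 share a triple bond, and each bears one cyano group. The new bond C9-C2 joins one diene end to one alkyne carbon, and the new bond C4-C5 joins the other diene end to the other alkyne carbon. C9-C7 drops to a single bond, C6-C4 drops to a single bond, and C7-C6 rises to a double bond. C2-C5 is a double bond on the product side. The product is a bicyclic molecule with C4 and C9 as bridgeheads, drawn as stereocentres. Three bridges of two atoms link them: the two methylene groups, C5 with C2, and C6 with C7. The geometries come from B3LYP-D3(BJ)/def2-SVP and stay the same at both levels; all energies are electronic energies in the gas phase; each reaction energy is taken between the separate, relaxed molecules of the two sides. The reaction energy of this step is -45.5 kcal/mol at B3LYP/def2-SVP, -55.2 kcal/mol at B3LYP-D3(BJ)/def2-SVP, a shift of -9.7 kcal/mol. Over 121 counted steps of this class, shifts run from -10.8 kcal/mol to -6.9 kcal/mol in eight cases of ten, with a median of -8.6 kcal/mol; among those counted, this step lies inside that span. Given a further step of the class, the estimate of the reaction energy at B3LYP-D3(BJ)/def2-SVP is the value at B3LYP/def2-SVP less 8.6 kcal/mol, allowing 2.2 kcal/mol, as far as that span reaches from the median; such a margin covers the move from one level to the other and says nothing of the error left at the second. Applied to this step, the rule turns -45.5 kcal/mol into -54.1 kcal/mol (less 8.6 kcal/mol), against -55.2 kcal/mol at B3LYP-D3(BJ)/def2-SVP; 1.1 kcal/mol apart, inside the margin.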